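`C[CH:2]=[N+:5]=[N-:9].CN(C)[C:8]#[N:7]`

Five reacting atoms, C2, N5, N9, N7 and C8, form the ring at the saddle point of this step: `C[CH:2]=[N+:5]=[N-:9].CN(C)[C:8]#[N:7]>>CN(C)[C:8]1=[N:7][N:9]=[N:5][C@H:2]1C`. As drawn, from left to right, this step is a 1,3-dipolar cycloaddition of a diazo compound to a nitrile.

In `C[CH:2]=[N+:5]=[N-:9]`, N5 lies at the centre of the diazo unit, with the terminal nitrogen N9 at one end and C2, which carries a methyl group and a hydrogen, at the other. In `CN(C)[C:8]#[N:7]`, C8 of the cyano group is bonded to the dimethylamino nitrogen, and N7 is the open end of the group. As drawn, two bonds form, C2-C8 and N9-N7. The product is `C[C@@H:2]1[N:5]=[N:9][N:7]=[C:8]1N(C)C`, a ring of five atoms as drawn. C2-N5 drops to a single bond. C8-N7, drawn as a triple bond in the nitrile, stands as a double bond in the product.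

The saddle point and the minima on both sides were optimised at B3LYP-D3(BJ)/def2-SVP, and every other level in this discussion is a single point on those geometries. How high is the barrier at the geometry's own level? What does each further level give for the barrier and the reaction energy, and how far does each barrier lie from the first?

Energies are given in electronic energy at B3LYP-D3(BJ)/def2-SVP in the gas phase, unless something else is named, and a barrier is counted from the separated molecules. For the step as drawn, the calculation gives a barrier in electronic energy above the separated molecules at B3LYP-D3(BJ)/def2-SVP in the gas phase that comes to 18.3 kcal/mol. Beside it stands a reaction energy in electronic energy between the separate, relaxed molecules of the two sides at B3LYP-D3(BJ)/def2-SVP in the gas phase that comes to -25.3 kcal/mol.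

Next comes a single point that keeps the functional of the optimisation and changes the basis set. This single point yields a barrier in electronic energy above the separated molecules at B3LYP-D3(BJ)/def2-TZVP//B3LYP-D3(BJ)/def2-SVP in the gas phase that comes to 20.5 kcal/mol. Paired with it is a reaction energy in electronic energy between the separate, relaxed molecules of the two sides at B3LYP-D3(BJ)/def2-TZVP//B3LYP-D3(BJ)/def2-SVP in the gas phase that comes to -20.9 kcal/mol. Going from B3LYP-D3(BJ)/def2-SVP to B3LYP-D3(BJ)/def2-TZVP//B3LYP-D3(BJ)/def2-SVP, in electronic energy in the gas phase, raises the barrier, counted from the separated molecules, by 2.2 kcal/mol.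

A different functional enters next, with the basis set of the previous single point. Here the step shows a barrier in electronic energy above the separated molecules at PBE0-D3(BJ)/def2-TZVP//B3LYP-D3(BJ)/def2-SVP in the gas phase that comes to 19.2 kcal/mol. The two sides of the reaction are separated by a reaction energy in electronic energy between the separate, relaxed molecules of the two sides at PBE0-D3(BJ)/def2-TZVP//B3LYP-D3(BJ)/def2-SVP in the gas phase that comes to -31.7 kcal/mol. Going from B3LYP-D3(BJ)/def2-SVP to PBE0-D3(BJ)/def2-TZVP//B3LYP-D3(BJ)/def2-SVP, in electronic energy in the gas phase, moves the barrier, counted from the separated molecules, by 0.9 kcal/mol, which counts as about the same.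

The last two single points share one basis set and differ in functional. The first of them returns a barrier in electronic energy above the separated molecules at M06-2X/6-311+G(d,p)//B3LYP-D3(BJ)/def2-SVP in the gas phase that comes to 21.6 kcal/mol. With it goes a reaction energy in electronic energy between the separate, relaxed molecules of the two sides at M06-2X/6-311+G(d,p)//B3LYP-D3(BJ)/def2-SVP in the gas phase that comes to -25.1 kcal/mol. Going from B3LYP-D3(BJ)/def2-SVP to M06-2X/6-311+G(d,p)//B3LYP-D3(BJ)/def2-SVP, in electronic energy in the gas phase, raises the barrier, counted from the separated molecules, by 3.3 kcal/mol.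

The second of the pair returns a barrier in electronic energy above the separated molecules at ωB97X-D/6-311+G(d,p)//B3LYP-D3(BJ)/def2-SVP in the gas phase that comes to 21.7 kcal/mol. Its counterpart for the overall step is a reaction energy in electronic energy between the separate, relaxed molecules of the two sides at ωB97X-D/6-311+G(d,p)//B3LYP-D3(BJ)/def2-SVP in the gas phase that comes to -28.1 kcal/mol. Going from B3LYP-D3(BJ)/def2-SVP to ωB97X-D/6-311+G(d,p)//B3LYP-D3(BJ)/def2-SVP, in electronic energy in the gas phase, raises the barrier, counted from the separated molecules, by 3.4 kcal/mol.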